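Notes on this one, read straight off the drawing. In `COc1ccc([C@@H:7]([CH:3]=[CH2:6])[O:9][C:4]#[N:1])cc1` the carbon C7 carries four different groups: a hydrogen, an aryl ring, a vinyl group and the oxygen O9. As drawn, C7 is a stereocentre. The aryl ring is a benzene ring with a methoxy group para to C7. The vinyl group starts at C3, joined directly to C7, and ends in the methylene carbon C6. O9 carries C4, and C4 is triple-bonded to the terminal nitrogen N1, so the oxygen bears a cyano group and the molecule is a cyanate.

Now trace the reacting atoms as one chain: N1, C4, O9, C7, C3, C6. Its two ends are the nitrogen and the methylene carbon. The step joins them: N1-C6 forms, and in the same step O9-C7 breaks. At the transition state the reacting atoms form a ring of six atoms. The other four bonds of the chain change their order: C4-O9 rises to a double bond, N1-C4 drops to a double bond, C7-C3 rises to a double bond, and C3-C6 drops to a single bond.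

The product is `COc1ccc(/[CH:7]=[CH:3]\[CH2:6][N:1]=[C:4]=[O:9])cc1`, an isomer of the reactant and an isocyanate. The nitrogen now stands between C6 and C4, and the oxygen has become the terminal atom, double-bonded to C4. C6 is a methylene group between C3 and the nitrogen. The aryl ring stays on C7 with its methoxy group still para, and C7 is now an alkene carbon with one hydrogen, so the stereocentre is gone. The aryl ring and C6 are drawn on the same side of the new alkene, the (Z) form.

For this reaction's class there is a card, counted over 48 reactions that we computed ourselves; as drawn, each is a [3,3]-sigmatropic rearrangement of an allylic cyanate or thiocyanate to an isocyanate or isothiocyanate, and each has a path that joins its two ends; all of them are computed here along the path that forms the new stereogenic double bond in the (Z) form, and start from an allyl cyanate or allyl thiocyanate. The level is ωB97M-V/def2-TZVP//B3LYP-D3(BJ)/def2-SVP in the gas phase, the energies are electronic, and a barrier counts from the minimum at the reactant end of the path. The card's barriers have a median of 17.6 kcal/mol; eight of ten lie between 14.2 kcal/mol and 19.8 kcal/mol. Tried on its own members, each left out in turn, the median of the others misses the calculated barrier by 2.0 kcal/mol on the mean; 67% of these estimates lie within two kcal/mol. For this reaction the estimate, the median of the other members, is 17.6 kcal/mol. The calculation gives a barrier of 15.1 kcal/mol. Among the card's barriers this one lies inside the span that holds eight of ten. The estimate came out 2.5 kcal/mol too high, a miss about as large as the card's mean error of 2.0 kcal/mol. At the saddle point, N1-C6: between 2.40 Å and 2.65 Å in eight of ten of the card's reactions, 2.56 Å by the card's estimate, 2.65 Å in the calculation; O9-C7: between 1.97 Å and 2.13 Å in eight of ten of the card's reactions, 2.04 Å by the card's estimate, 2.07 Å in the calculation. By how far its bonds have changed, this is an early transition state.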